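The case pairs `CC(C)C#[N+][O-]` with `C=C(C)Cl`, and the structures as drawn already say which groups surround the reacting atoms. In the labelled form `CC(C)[C:7]#[N+:8][O-:5]` the carbon C7 carries an isopropyl group and is triply bonded to N8, which bears a formal positive charge; O5, the terminal oxygen on N8, bears the formal negative charge. In `C[C:1](Cl)=[CH2:9]` the two alkene carbons differ in what they carry. C1 holds a methyl group and a chlorine atom, while C9 is an unsubstituted methylene end.

The product `CC(C)[C:7]1=[N:8][O:5][C@:1](C)(Cl)[CH2:9]1` contains a ring of five atoms. Two bonds form: C7-C9 is a new bond between carbons, and O5-C1 is a new bond from oxygen to the carbon that holds chlorine and methyl. C7-N8 drops to a double bond and C9-C1 drops to a single bond. C1 becomes a stereocentre with four different neighbours. At the transition state the reacting atoms form a ring of five atoms.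

Three questions remain open once the drawing has been read. Where on the path does the transition state lie? How high is it? Do the two new bonds change together or one after the other?

Two conventions are needed for what comes next. On energies, unless something else is named, an energy here is an electronic energy at B3LYP-D3(BJ)/def2-SVP in the gas phase, and a barrier is counted from the complex of the two partners. On bonding, bond orders are Wiberg bond orders in the IAO basis.

The path is taken from the reactant end, and the quantities to watch are the two separations across the gap between the partners, from C7 to C9 and from O5 to C1. In the calculation, at 1% of the stretch of the path in which the bonds change the electronic energy at B3LYP-D3(BJ)/def2-SVP in the gas phase is 11.5 kcal/mol above the complex of the two partners, with C7-C9 at 2.53 Å (bond order 0.06), O5-C1 at 2.67 Å (0.04).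

As to the location of the saddle point, the transition state lies at 29% of the stretch of the path in which the bonds change. The climb along this path comes out as a 17.6 kcal/mol barrier in electronic energy above the complex of the two partners at B3LYP-D3(BJ)/def2-SVP in the gas phase. On the same geometries the second treatment yields a 19.7 kcal/mol barrier in electronic energy above the complex of the two partners at ωB97M-V/def2-TZVP//B3LYP-D3(BJ)/def2-SVP in the gas phase.

Beyond the saddle point the same two contacts are the thing to look at again, now on the product side of the path, where the ring is closing. The computed profile shows that at 75% of the stretch of the path in which the bonds change the electronic energy at B3LYP-D3(BJ)/def2-SVP in the gas phase is 12.9 kcal/mol below the complex of the two partners, with C7-C9 at 1.60 Å (bond order 0.93), O5-C1 at 1.90 Å (0.65).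

What remains is the question of sequence for the two ring-closing contacts, which the calculation settles over the whole path and which is stated only in that sense. Along the path O5-C1 lags behind C7-C9.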